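`COC(=O)c1ccc(-c2ccc[c:4]([N:8]=[N+:3]=[N-:5])[n:7]2)cc1>>COC(=O)c1ccc(-c2ccc[c:4]3[n:8][n:3][n:5][n:7]23)cc1`

`c1cc(-c2ccoc2)[n:7][c:4]([N:8]=[N+:3]=[N-:5])c1>>c1cc(-c2ccoc2)[n:7]2[n:5][n:3][n:8][c:4]2c1`

As drawn, from left to right, either reaction is an azide-tetrazole ring closure.

The 4-(methoxycarbonyl)phenyl member and the 3-furyl member share one core: a pyridine ring with an azide on C4, the carbon bonded to the ring nitrogen N7. The azide is a chain of three nitrogens, with N8 on C4, N3 in the middle and N5 at the free end. The ring carbon on the other side of N7 carries a ring substituent, and the remaining three ring carbons carry hydrogen.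

In both reactions the free end of the azide bonds to the pyridine nitrogen: N7-N5 forms. That is the one new bond as drawn, and no bond breaks. C4-N8, a single bond in the azide, gains double-bond character. The new ring has five atoms, C4, N8, N3, N5 and N7, and it shares C4 and N7 with the six-membered ring.

The one change is the substituent on the carbon next to N7, an atom that gains a bond. That carbon itself gains no new bond. In the 4-(methoxycarbonyl)phenyl member, the substituent is a benzene ring with a methyl ester para to the link. In the 3-furyl member, it is a five-membered furan ring, joined through a carbon bonded to the carbon beside its oxygen. Each product is a tetrazole fused to the pyridine ring, with the substituent still on that carbon.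

Either member's barrier starts from the reactant at its lowest located minimum; electronic energy and the gas phase apply to every barrier here; the geometries come from B3LYP-D3(BJ)/def2-SVP for both levels; gaps of 1.0 kcal/mol or less are left uncalled.

At B3LYP/def2-SVP the calculation gives 22.0 kcal/mol for the 4-(methoxycarbonyl)phenyl member and 20.7 kcal/mol for the 3-furyl member: the 3-furyl member has the lower barrier, by 1.3 kcal/mol.

The 4-(methoxycarbonyl)phenyl member comes to a barrier of 20.9 kcal/mol at B3LYP-D3(BJ)/def2-SVP, the 3-furyl member to one of 19.6 kcal/mol; between the two lies a gap of 1.3 kcal/mol, the 3-furyl member being the lower.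

Going from B3LYP/def2-SVP to B3LYP-D3(BJ)/def2-SVP, the barrier of the 4-(methoxycarbonyl)phenyl member moves by -1.1 kcal/mol, that of the 3-furyl member by -1.1 kcal/mol; the gap, the 3-furyl member's barrier less the 4-(methoxycarbonyl)phenyl member's, stays at -1.3 kcal/mol: unchanged to the tenth.

Taking the counted pairs of the class together, 442 pairs of 386 reactions, a gap moves by 0.1 kcal/mol in the median where a barrier moves by 0.6 kcal/mol (sizes alone), and by 0.1 kcal/mol or less in eight pairs of ten; the order that is called at B3LYP/def2-SVP, in 89 pairs, stands at B3LYP-D3(BJ)/def2-SVP in 82, is turned round in none and is too close to call in 7; this pair is one of those counted.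

Turning to a further pair of the class, carry the gap over from B3LYP/def2-SVP to B3LYP-D3(BJ)/def2-SVP unchanged and allow 0.1 kcal/mol, which covers eight cases of ten; a single barrier is another matter: its median move, 0.6 kcal/mol, is at least twice the gap's, 0.1 kcal/mol; what is counted is what the change of level does to a pair's gap, not the error of either level.

For this pair the gap's move is 0.0 kcal/mol: within the 0.1 kcal/mol that covers eight cases of ten; the 3-furyl member has the lower barrier at B3LYP/def2-SVP and at B3LYP-D3(BJ)/def2-SVP alike: the order holds.

How often such an estimate holds was counted on some computed cases of the class; for further cases it may hold less often.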